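The forecaster thought first of a shift of a methyl group between neighbouring carbons. The structures as drawn are the reactant `C=C(C)[C:7](O)([C-:5]=[NH2+:9])[CH3:3]` and the product `C=C(C)/[C:7](O)=[C:5](\[NH2:9])[CH3:3]`. In the reactant the methyl carbon C3 is bonded to C7, which also bears the hydroxyl group and the isopropenyl group; C5 carries a formal negative charge and N9 a formal positive one. In the product both formal charges are gone. Between the two pictures C3-C7 breaks and C3-C5 forms. The three reacting atoms C3, C5 and C7 make up a ring of three at the saddle point.

The forecaster reasoned that C5 would behave like a carbene centre stabilised by its amino group, and that such a centre should accept a migrating group readily. It reasoned that the hydroxyl oxygen could donate into C7 as the methyl group departs, which should help the shift. The forecaster argued that the amino group would blunt the appetite of C5, and that this should make the climb greater than at a bare carbene. It thought that methyl should migrate less easily than hydrogen. The forecaster expected the loss of charge separation and the new double bond to supply a large driving force. Weighing these effects, it guessed a barrier lower than most neutral rearrangements would show.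

For the geometry, the forecaster pictured the methyl group as a bridge over the two carbons. It reasoned that a strongly downhill step should have a transition state resembling the reactant. The breaking bond was therefore expected to be only slightly stretched, and the forming bond was expected to be still long. The forecaster concluded that the transition state would be early.

The calculation addresses the geometry directly. The saddle point shows lengths of 1.97 Å for C3-C7 and 1.88 Å for C3-C5 at the transition state. A convention is needed for the electronic description: by bond order is meant the Wiberg bond order in the IAO basis, by charge the IAO charge, at B3LYP-D3(BJ)/def2-SVP on the data set's geometries. The calculation gives C3-C7 with a bond order of 0.45 at the transition state and C3-C5 with a bond order of 0.51. The two bonds that flank the migration come out as C7-C5 with a bond order of 1.32 and C5-N9 with a bond order of 1.24. On how far each changing bond has come: C3-C7 has made 55% of its change in bond order, and C3-C5 has made 48% of its change in bond order. For the pair, on average the two forming and breaking bonds stand at 52% of their change in bond order. The charges found by the calculation are -0.37 e on C3, -0.17 e on C5 and 0.25 e on C7.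

The energies need a convention as well: what follows is electronic energy at B3LYP-D3/TZVP in the gas phase wherever nothing else is named, with each barrier counted from the reactant as the data set optimised it on its own. The energies are the RGD1 data set's own, at B3LYP-D3/TZVP; the set assigned the saddle point to this reaction with a trained classifier and reports no path followed from it at a DFT level; bond orders and charges are ours, at B3LYP-D3(BJ)/def2-SVP on the data set's geometries. The data set lists this step in the opposite direction: the side told here as the reactant is the one that it lists as the product, and the barrier told here is counted from the data set's own energies of the saddle point and of that side. For the methyl shift the calculation gives a barrier in electronic energy at B3LYP-D3/TZVP in the gas phase (above the reactant as the data set optimised it on its own) that comes to 43.5 kcal/mol. Between the two sides the calculation gives a reaction energy of -33.7 kcal/mol in electronic energy at B3LYP-D3/TZVP in the gas phase (between the molecules of the two sides, each as the data set optimised it on its own). For the back reaction the calculation gives a 77.2 kcal/mol reverse barrier in electronic energy at B3LYP-D3/TZVP in the gas phase (above the product as the data set optimised it on its own).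

The verdicts can be taken item by item. On the height of the barrier: the blind forecast of 17.0 kcal/mol for the barrier in electronic energy at B3LYP-D3/TZVP in the gas phase (above the reactant as the data set optimised it on its own) came out 26.5 kcal/mol too low. On the breaking bond: the blind forecast of 1.85 Å for C3-C7 at the transition state came out 0.12 Å too short, which counts as a hit. On the forming bond: the forecast of 2.05 Å for C3-C5 came out 0.17 Å too long. On the position of the saddle point: the blind forecast that the transition state would be early does not hold: the transition state is central.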